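Let us begin at the reactant end of the path, with the intact ring on the board and the whole change written out beside it: `O=[c:1]1[o:7][c:9](-c2ccccc2)[n:8][n:4]1C1CC1>>O=[C:1]=[O:7].c1ccc([C:9]#[N+:8][N-:4]C2CC2)cc1`. The step drawn here, read from left to right, is a loss of carbon dioxide from a 1,3,4-oxadiazol-2(3H)-one to a nitrile imine.

Now we read the left-hand side. The ring has five members, in the order C1, O7, C9, N8, N4 and back to C1. C1 sits between O7 and N4 and carries a double bond to the carbonyl oxygen outside the ring. C9 bears the phenyl group, and N4 bears the cyclopropyl group.

Now the right-hand side. C1 and O7 stand in carbon dioxide, with the carbonyl oxygen still on C1. C9, N8 and N4 stand in an open chain, joined in the same order as in the ring, with the phenyl group at one end and the cyclopropyl group at the other. N8 carries a positive formal charge and N4 a negative one. Reading across the arrow, two ring bonds break, C9-O7 and N4-C1, and the ring falls into these two fragments. Nothing on the phenyl group or the cyclopropyl group is drawn as changing.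

Those two ring bonds are the ones we want to watch, and we need a common language for the numbers. What follows is electronic energy at B3LYP-D3(BJ)/def2-SVP in the gas phase wherever nothing else is named, with each barrier counted from the minimum at the reactant end of the path. For the bonds, the charges are IAO charges and the bond orders are of Wiberg's kind, in the IAO basis.

Where do C9-O7 and N4-C1 stand at our first stop on the climb? 24% into the stretch of the path in which the bonds change, the electronic energy at B3LYP-D3(BJ)/def2-SVP in the gas phase stands at 42.0 kcal/mol above the minimum at the reactant end of the path; C9-O7 is 1.94 Å long (bond order 0.59), N4-C1 is 1.46 Å long (0.94).

Do C9-O7 and N4-C1 change together, or one after the other? Along the path N4-C1 lags behind C9-O7.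

At what point on the path is each of the two bonds half changed? C9-O7 is half changed at 27% of the stretch of the path in which the bonds change, and N4-C1 is half changed at 55% of that stretch. Along the path the bonds change in one stage.

Where does the transition state lie on the way from C9-O7 and N4-C1 intact to both broken? The transition state comes at 54% of the stretch of the path in which the bonds change. Judged by how far the bond changes have come at the transition state, 69% on average (under 40% early, over 60% late), the transition state is late; the per cent of the stretch says where it lies on the way, which is another measure.

Which of the two, C9-O7 or N4-C1, has come further at that saddle point? At the transition state, N4-C1 is less advanced than C9-O7.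

How high is the saddle point on the way to breaking C9-O7 and N4-C1? For that climb the calculation gives a barrier in electronic energy above the minimum at the reactant end of the path at B3LYP-D3(BJ)/def2-SVP in the gas phase that comes to 55.0 kcal/mol. Right beside it stands a barrier in electronic energy above the minimum at the reactant end of the path at ωB97M-V/def2-TZVP//B3LYP-D3(BJ)/def2-SVP in the gas phase that comes to 61.3 kcal/mol.

We go on along the path, with our eyes on N4-C1. 75% into the stretch of the path in which the bonds change, the electronic energy at B3LYP-D3(BJ)/def2-SVP in the gas phase stands at 52.7 kcal/mol above the minimum at the reactant end of the path; C9-O7 is 2.75 Å long (bond order 0.03), N4-C1 is 1.92 Å long (0.34). At 75% of that stretch the path is not yet at its end: the energy there lies 11.2 kcal/mol above the minimum at the product end of the path. In the calculation the step comes with a reaction energy in electronic energy between the minima at the two ends of the path at B3LYP-D3(BJ)/def2-SVP in the gas phase that comes to 41.5 kcal/mol.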